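`C[C:6]1=[C:2](Oc2ccccc2)[CH2:8]O[CH2:9]1>>C[c:6]1[c:2](Oc2ccccc2)[cH:8]o[cH:9]1.[H][H]`

`C[Si](C)(C)O[C:2]1=[C:6](C)[CH2:9]O[CH2:8]1>>C[Si](C)(C)O[c:2]1[c:6](C)[cH:9]o[cH:8]1.[H][H]`

The two reactions drawn here belong to one class: read from left to right, each is a loss of dihydrogen from a five-membered ring (a 1,4-elimination across the ring).

The single change: the group on C2 is phenoxy in the phenoxy member, an oxygen carrying a phenyl ring, and trimethylsiloxy in the trimethylsiloxy member, an oxygen carrying a silicon with three methyl groups. Everything else in the two drawings is the same, so one description does for both. Each reactant is a dihydrofuran: a five-membered ring of C2, C6, C9, the ring oxygen and C8, with a double bond at C2-C6, a methyl group on C6, and two hydrogens each on C8 and C9. In both members H8-C8 breaks, C9-H9 breaks, and H8-H9 forms. Inside the ring, C8-C2 and C6-C9 rise to double bonds and C2-C6 drops to a single bond. Keep the position straight: the changed group sits on C2, which carries no hydrogen and stands next to C8, one of the two carbons that give one up. C2 is also an end of both C8-C2 and C2-C6. The products are dihydrogen and a furan, with the methyl group on C6 and the phenoxy or trimethylsiloxy group on C2.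

One set of geometries, from B3LYP-D3(BJ)/def2-SVP, serves both kinds of energy, and the harmonic frequencies come from there too; the zero of both barriers is the reactant at its lowest located minimum; a gap is called only where it is larger than 1.0 kcal/mol; the level and the medium stay the same throughout: B3LYP-D3(BJ)/def2-SVP, in the gas phase; for the free energies every molecule counts as an ideal gas at 1 atm and 298.15 K.

For the phenoxy member the barrier in electronic energy is 51.6 kcal/mol, for the trimethylsiloxy member it is 53.0 kcal/mol, a gap of 1.4 kcal/mol with the phenoxy member as the lower.

In free energy, the phenoxy member has a barrier of 48.1 kcal/mol and the trimethylsiloxy member one of 48.2 kcal/mol: 0.1 kcal/mol apart, and so too close to call.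

Between electronic energy and free energy the two barriers move by -3.5 kcal/mol (the phenoxy member) and -4.8 kcal/mol (the trimethylsiloxy member); with its sign, as the trimethylsiloxy member's barrier less the phenoxy member's, the gap reads +1.4 kcal/mol and then +0.1 kcal/mol: a move of 1.3 kcal/mol.

For the 245 pairs counted in this class, which 213 reactions make up, by size, the median move is 4.0 kcal/mol for a barrier and 0.3 kcal/mol for a gap, and eight gaps of ten move by 0.6 kcal/mol or less; 72 of the pairs have a gap that is called in electronic energy: in free energy the order is kept in 52 of these, turned round in none and too close to call in 20; this pair is one of those counted.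

Where a further pair of the class comes in, the gap in free energy is usually found within 0.6 kcal/mol of the gap in electronic energy; against a gap's 0.3 kcal/mol, a barrier's own median move is 4.0 kcal/mol: twice as much or more; none of these numbers says how accurate the harmonic treatment is.

This pair's own move of the gap, 1.3 kcal/mol, lies beyond the 0.6 kcal/mol that covers eight cases of ten; the phenoxy member has the lower barrier in electronic energy; in free energy the two are too close to call.

How often such an estimate holds was counted on some computed cases of the class; for further cases it may hold less often.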